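I start from the bonds in `Fc1ccc([C:6]#[N+:8][O-:5])cc1.C[C:1]#[C:7]C(F)(F)F>>C[c:1]1[o:5][n:8][c:6](-c2ccc(F)cc2)[c:7]1C(F)(F)F`: C6-C7 and O5-C1 have to form. No bond breaks as drawn. The methyl group stands on C1, the trifluoromethyl group on C7, and the fluorophenyl ring on C6. C6 and N8 share a triple bond as drawn, and so do C1 and C7. In the product these four atoms and O5 make up a ring of five. As drawn, from left to right, this step is a 1,3-dipolar cycloaddition of a nitrile oxide to an alkyne.

Now my questions. How high is the saddle point of this step? Which of its numbers do I call the barrier? From which zero do I count? I commit to one convention before anything else: barriers are counted from the separated molecules; unless something else is named they are given in electronic energy, in the gas phase, at ωB97M-V/def2-TZVP//B3LYP-D3(BJ)/def2-SVP. On that footing I write down a barrier of 11.3 kcal/mol in electronic energy above the separated molecules at ωB97M-V/def2-TZVP//B3LYP-D3(BJ)/def2-SVP in the gas phase.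

That is my bare number. I go through the kinds of energy one at a time. Zero-point energy comes next, and I note a barrier of 11.8 kcal/mol in electronic energy with zero-point energy above the separated molecules at ωB97M-V/def2-TZVP//B3LYP-D3(BJ)/def2-SVP in the gas phase. Enthalpy is the next stop, with a barrier of 11.5 kcal/mol in enthalpy above the separated molecules at ωB97M-V/def2-TZVP//B3LYP-D3(BJ)/def2-SVP in the gas phase. Then I reach free energy, where the calculation has a barrier of 23.4 kcal/mol in free energy (harmonic, 1 atm) above the separated molecules at ωB97M-V/def2-TZVP//B3LYP-D3(BJ)/def2-SVP in the gas phase. I switch the treatment of the low modes and write a barrier of 24.6 kcal/mol in free energy (low modes after Grimme, 1 atm) above the separated molecules at ωB97M-V/def2-TZVP//B3LYP-D3(BJ)/def2-SVP in the gas phase.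

One setting remains. The standard state of a free energy for dissolved molecules is a fixed reference concentration of each species, in place of a fixed gas pressure. With the harmonic treatment, that choice brings a barrier of 21.5 kcal/mol in free energy (harmonic, 1 M) above the separated molecules at ωB97M-V/def2-TZVP//B3LYP-D3(BJ)/def2-SVP in the gas phase. With the low modes after Grimme, I record a barrier of 22.7 kcal/mol in free energy (low modes after Grimme, 1 M) above the separated molecules at ωB97M-V/def2-TZVP//B3LYP-D3(BJ)/def2-SVP in the gas phase.

Now the zero. So far I have counted from two molecules apart. The reactant end of the path is a minimum of its own, the complex of the two partners. From that minimum I read a barrier of 17.3 kcal/mol in electronic energy above the complex of the two partners at ωB97M-V/def2-TZVP//B3LYP-D3(BJ)/def2-SVP in the gas phase. The same saddle point also carries a barrier of 20.3 kcal/mol in free energy (harmonic, 1 M) above the complex of the two partners at ωB97M-V/def2-TZVP//B3LYP-D3(BJ)/def2-SVP in the gas phase.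

How far apart do the two zeros lie? I take that gap next. Counted from the complex of the two partners the barrier in electronic energy at B3LYP-D3(BJ)/def2-SVP in the gas phase is 8.0 kcal/mol higher than counted from the separated molecules. Keep basis-set superposition in mind: with a double-zeta basis, partners that sit close use each other's basis functions, so the complex and the saddle point both come out a few kcal/mol too low relative to the separated molecules.

Where does the step lead? I close with the product end of the path. The path spans a reaction energy of -76.0 kcal/mol in electronic energy between the minima at the two ends of the path at B3LYP-D3(BJ)/def2-SVP in the gas phase. The step has a reaction energy of -81.7 kcal/mol in electronic energy between the minima at the two ends of the path at ωB97M-V/def2-TZVP//B3LYP-D3(BJ)/def2-SVP in the gas phase.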